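`COC[C:6]1=[CH:1][CH2:2][S:8](=O)(=O)[CH2:3][CH:5]=[C:7]1C`

In this seven-membered ring the sulfone sulfur S8 stands between two methylene carbons, C2 and C3, and each of these has an alkene carbon next to it: `COC[C:6]1=[CH:1][CH2:2][S:8](=O)(=O)[CH2:3][CH:5]=[C:7]1C>>COC/[C:6]([CH:1]=[CH2:2])=[C:7](\C)[CH:5]=[CH2:3].O=[S:8]=O`. The step drawn here, read from left to right, is a cheletropic loss of sulfur dioxide from a 2,7-dihydrothiepine 1,1-dioxide to a hexa-1,3,5-triene whose middle double bond is cis along the chain. In the triene that forms, the chain runs cis through the middle double bond, so the two other groups on that bond, one of them a methyl group, stand cis to each other; whether the bond is labelled E or Z depends only on the priority ranks of its groups. S8 carries two oxygens. C2 is bonded to C1, and C1 is joined by a double bond to C6, which bears a methoxymethyl group. Likewise, C3 is bonded to C5, and C5 is joined by a double bond to C7, which bears a methyl group. A single bond joins C6 to C7. In the step, C2-S8 and C3-S8 break, the ring opens, and S8 leaves with its two oxygens as sulfur dioxide, the second product. C2-C1 and C5-C3 rise to double bonds, C1-C6 and C7-C5 drop to single bonds, and C6-C7 rises to a double bond. The new molecule is an open chain: C2 and C3 are now terminal methylene ends, C6 bears a vinyl group beside its methoxymethyl group, and C7 bears a vinyl group beside its methyl group. Both barriers are electronic energies in the gas phase, counted from the reactant at its lowest located minimum, on geometries from B3LYP-D3(BJ)/def2-SVP. At B3LYP-D3(BJ)/def2-SVP this step's barrier is 23.2 kcal/mol, at B3LYP-D3(BJ)/def2-TZVP 28.3 kcal/mol: a move by +5.1 kcal/mol. The class's own record, 109 steps computed alike: a median move of +4.9 kcal/mol, eight of ten from +4.3 kcal/mol to +5.3 kcal/mol: this step lies inside that span. For a next step computed alike expect the barrier at B3LYP-D3(BJ)/def2-TZVP within 0.6 kcal/mol of its barrier at B3LYP-D3(BJ)/def2-SVP plus the class's median: of the steps counted, eight of ten or more bear that out. 5.1 kcal/mol is this step's miss with nothing added, 0.2 kcal/mol its miss with the median added (23.2 kcal/mol gives 28.1 kcal/mol, against 28.3 kcal/mol at B3LYP-D3(BJ)/def2-TZVP); the second is within the allowance. The 109 steps counted do not include this step. B3LYP-D3(BJ)/def2-TZVP puts this step's barrier too low: on the same geometries ωB97M-V/def2-TZVP gives 40.5 kcal/mol.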